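Bonds to make and break, by atom label, in this step: `O=c1o[cH:8][c:3](-c2ccccc2)[cH:7][cH:9]1.CC(=O)[C:6]#[CH:5]>>CC(=O)[C:6]1=[CH:5][C@H:8]2OC(=O)[C@@H:9]1[CH:7]=[C:3]2c1ccccc1`. The step drawn here, read from left to right, is a Diels-Alder reaction of a 2-pyrone with an alkyne. C9-C6 and C8-C5 are the two new bonds, and no bond breaks outright. On the left sit two molecules. One is a six-membered ring of five carbons and one oxygen: an unlabelled carbonyl carbon in the ring is joined to the ring oxygen and to C9, and the chain runs from C9 through C7 and C3 to C8, which closes back onto that oxygen. C3 carries a phenyl group; C7, C8 and C9 each carry one hydrogen. The other molecule is a terminal alkyne: C5 carries a hydrogen and C6 an acetyl group. C9, the ring atom next to the carbonyl carbon, bonds to the acetyl-bearing C6; C8, the ring atom next to the ring oxygen, bonds to the hydrogen-bearing C5. On the right stands one molecule, a bicyclic lactone. C8 and C9 are its bridgeheads, both stereocentres as drawn. Three bridges of two atoms link them: the ring oxygen with the carbonyl carbon, then C3 with C7, then C5 with C6. C6-C5 goes from a triple to a double bond. C9-C7 and C3-C8 drop to single bonds, and C7-C3 rises to a double bond. The energies are electronic, in the gas phase; a reaction energy is the difference between the separate, relaxed molecules of the two sides; only the level of the energy changes: the geometries are those of B3LYP-D3(BJ)/def2-SVP. From M06-2X/def2-TZVP to ωB97M-V/def2-TZVP this step's reaction energy goes from -41.5 kcal/mol to -45.9 kcal/mol: the reaction energy shifts by -4.4 kcal/mol. Within the class, over 389 counted steps, the median shift is -4.9 kcal/mol and eight of ten fall between -5.9 kcal/mol and -4.3 kcal/mol; this step is among those counted and lies inside that span. On a further step of the class, take 4.9 kcal/mol off its reaction energy at M06-2X/def2-TZVP to estimate the one at ωB97M-V/def2-TZVP, allowing 1.0 kcal/mol, as far as that span reaches from the median; that margin is on the change of level alone. Applied to this step, the rule turns -41.5 kcal/mol into -46.4 kcal/mol (less 4.9 kcal/mol), against -45.9 kcal/mol at ωB97M-V/def2-TZVP, 0.5 kcal/mol away, inside the margin.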